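How high is the barrier of the step `C[S@@:7](=[N:8]C(=O)CC#N)[CH:2]1CCC[CH2:4]1>>C[S:7][NH:8]C(=O)CC#N.C1C[CH:2]=[CH:4]C1`, and what does its transition state look like?

The forecaster could see the structures, the bonds that change, the level and the medium, and it could see none of the calculation's numbers. In the reactant, S7 carries a methyl group and C2 of a cyclopentane ring, and a double bond joins S7 to N8. N8 bears an acyl group whose chain ends in a cyano group. H4 is bonded to C4, the ring neighbour of C2. From left to right H4-N8 forms, H4-C4 breaks, C2-S7 breaks, S7-N8 drops to a single bond, and C4-C2 rises to a double bond in the ring of the alkene. The step drawn here, read from left to right, is a syn elimination of a sulfilimine over five centres, the nitrogen taking the beta hydrogen, giving an alkene and a sulfenamide.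

The forecaster pictured the nitrogen reaching over to the hydrogen on C4, and it pictured the carbon-sulfur bond loosening in the same motion. The forecaster reasoned that the cyclopentane ring would keep that hydrogen close to the sulfur group. It thought that the acyl group and the cyano group would pull electron density away from nitrogen and make it a weaker base. That should slow the hydrogen transfer somewhat. The forecaster argued that the carbon-sulfur bond to a secondary carbon would stretch readily. The forecaster inferred its barrier from these opposing effects. The forecaster expected the hydrogen to stand roughly midway between its two partners. It expected the bond to carbon to be clearly stretched and the bond to nitrogen to be of a similar length. The forecaster concluded that the reorganisation of the bonds would be balanced and that the transition state would be central.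

Now the energies. The setting, unless another is named: electronic energy, ωB97M-V/def2-TZVP//B3LYP-D3(BJ)/def2-SVP, the gas phase, with a barrier measured from the reactant at its lowest located minimum. Between the two sides of the step the calculation gives a reaction energy of 2.4 kcal/mol at ωB97M-V/def2-TZVP//B3LYP-D3(BJ)/def2-SVP in the gas phase, in electronic energy, between the separate, relaxed molecules of the two sides. The climb to the saddle point comes out as a barrier of 33.4 kcal/mol at ωB97M-V/def2-TZVP//B3LYP-D3(BJ)/def2-SVP in the gas phase, in electronic energy, above the reactant at its lowest located minimum. The blind forecast of 27.0 kcal/mol for the barrier in electronic energy above the reactant at its lowest located minimum at ωB97M-V/def2-TZVP//B3LYP-D3(BJ)/def2-SVP in the gas phase lies 6.4 kcal/mol under the calculated value.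

Next, the geometry of that saddle point. The optimised structure has a single imaginary frequency of 575i cm-1. The bond that C4 gives up shows an H4-C4 distance of 1.10 Å at the reactant end of the path and an H4-C4 distance of 1.25 Å at the transition state. The forecast of 1.36 Å for H4-C4 is 0.11 Å longer than the calculated value. The new bond to nitrogen has an H4-N8 distance of 1.47 Å. The forecast of 1.34 Å for H4-N8 is 0.13 Å shorter than the calculated value. The remaining bond, C2-S7, shows a C2-S7 distance of 1.85 Å at the reactant end of the path and a C2-S7 distance of 2.41 Å at the transition state.

The charges are IAO charges and the bond orders are of Wiberg's kind, in the IAO basis, at B3LYP-D3(BJ)/def2-SVP. How far has each bond come? The computed structure carries a bond order of 0.32 for H4-N8 at the transition state, a bond order of 0.57 for H4-C4 and a bond order of 0.42 for C2-S7. The ring bond of the coming alkene has a bond order of 1.29 for C4-C2. H4-N8 has made 37% of its change in bond order, and H4-C4 has made 41% of its change in bond order. H4-C4 and H4-N8 are about equally far along at the transition state, and along the path H4-C4 and H4-N8 change together. For the sulfur side, C2-S7 has made 53% of its change in bond order at the transition state. On average the three forming and breaking bonds stand at 44% of their change in bond order, with a synchronicity of 0.90 at the transition state. The path has a single stage. The blind forecast that the transition state would be central holds: the transition state is central.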